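`CO[C:5]([CH:2]=[CH2:7])=[CH2:3].O=C1C=C(Br)C(=O)[CH:9]=[CH:8]1>>CO[C:5]1=[CH:2][CH2:7][C@H:8]2C(=O)C=C(Br)C(=O)[C@H:9]2[CH2:3]1`

`Cl[C:5]([CH:2]=[CH2:7])=[CH2:3].O=C1C=C(Br)C(=O)[CH:9]=[CH:8]1>>O=C1C=C(Br)C(=O)[C@H:9]2[CH2:3][C:5](Cl)=[CH:2][CH2:7][C@@H:8]12`

As drawn, from left to right, either reaction is a Diels-Alder reaction.

One group separates the two structures: C5 of the diene bears a methoxy group in the methoxy member and a chlorine atom in the chloro member. Each diene is a chain of four carbons, C7, C2, C5 and C3, with double bonds between C7 and C2 and between C5 and C3. The dienophile in both members is the same benzoquinone: a six-membered ring with two carbonyl groups, a double bond between C8 and C9, and another ring double bond that carries the bromine atom. C9 is joined to the carbonyl carbon next to the bromine-bearing carbon, and C8 to the other carbonyl carbon. In both reactions two bonds form, C7-C8 and C3-C9, and none breaks as drawn. In the same step C7-C2, C5-C3 and C8-C9 each drop to a single bond, and C2-C5 rises to a double bond. The changed group stands on C5, an inner carbon of the diene that forms neither new bond; C5 is bonded to C3, one end of the new bond C3-C9. The bromine atom lies outside the new ring. Each product holds a new six-membered ring of C7, C2, C5, C3, C9 and C8, fused along C8-C9 to the quinone ring, which keeps both carbonyl groups and the bromine atom. The ring double bond between C2 and C5 carries the methoxy group in the product of the methoxy member and the chlorine atom in that of the chloro member.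

At 1.0 kcal/mol or less a gap counts as too close to call; both members' barriers are counted from the separated molecules; the energies at both levels rest on the geometries optimised at B3LYP-D3(BJ)/def2-SVP; every barrier below is an electronic energy in the gas phase. At B3LYP-D3(BJ)/def2-SVP one finds a barrier of 4.5 kcal/mol for the methoxy member and of 6.1 kcal/mol for the chloro member, a gap of 1.6 kcal/mol with the methoxy member as the lower. The methoxy member comes to a barrier of 12.3 kcal/mol at ωB97M-V/def2-TZVP, the chloro member to one of 13.3 kcal/mol, a gap of 1.0 kcal/mol: too close to call. The methoxy member's barrier moves by +7.8 kcal/mol from B3LYP-D3(BJ)/def2-SVP to ωB97M-V/def2-TZVP, the chloro member's by +7.2 kcal/mol; with its sign, as the chloro member's barrier less the methoxy member's, the gap reads +1.6 kcal/mol and then +1.0 kcal/mol: a move of 0.6 kcal/mol. For the 3,504 pairs counted in this class, which 3,747 reactions make up, the same change of level moves a barrier by 6.8 kcal/mol in the median and a pair's gap by 0.4 kcal/mol, sizes without sign; eight of ten gaps move by 0.8 kcal/mol or less; among the 2,050 pairs with a called gap at B3LYP-D3(BJ)/def2-SVP the order is the same at ωB97M-V/def2-TZVP for 1,708, the other way round for 3 and too close to call for 339; the count takes in this pair too. With a further pair of the class in view, the gap at ωB97M-V/def2-TZVP is usually found within 0.8 kcal/mol of the gap at B3LYP-D3(BJ)/def2-SVP; a barrier by itself moves by 6.8 kcal/mol in the median, at least twice as far as a gap (0.4 kcal/mol); none of these numbers says how accurate either level is. Worked on this pair: a move of 0.6 kcal/mol, within the allowance of 0.8 kcal/mol; the order of the two is called at B3LYP-D3(BJ)/def2-SVP and too close to call at ωB97M-V/def2-TZVP.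

How often such an estimate holds was counted on some computed cases of the class; for further cases it may hold less often.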